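`Cc1ccc([C:8]([CH:1]=[CH2:6])=[N+:2]=[N-:4])cc1`

Four bonds need watching, C6-N4, C1-C8, C6-C1 and N2-N4, and this is the drawing they come from: `Cc1ccc([C:8]([CH:1]=[CH2:6])=[N+:2]=[N-:4])cc1>>Cc1ccc([C:8]2=[CH:1][CH2:6][N:4]=[N:2]2)cc1`. As drawn, from left to right, this step is a 1,5-electrocyclisation of a vinyldiazo compound to a 3H-pyrazole.

I read the left side as a synthetic chemist reads any starting material, by going round the reacting atoms. C8 is the diazo carbon. It carries the two nitrogens in a line, N2 next to it and N4 at the end, with a formal plus charge on N2 and a formal minus charge on N4. C8 also carries an aryl group, a benzene ring with a methyl group para to C8. Its third neighbour is the vinyl group, with C1 as the inner carbon and C6 as the terminal methylene. C1 has one hydrogen and C6 has two. Neither vinyl carbon bears any other substituent.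

Now the changes. The new bond is C6-N4, and it joins the two ends of the chain. That closes the five atoms C8, C1, C6, N4 and N2 into a ring. No bond on the drawing breaks outright. The C1-C8 bond rises to a double bond. The C6-C1 bond drops to a single bond, and so does the C8-N2 bond. N2-N4 is drawn as a double bond on both sides of the arrow, while the formal charges on N2 and N4 are gone on the right.

The right side is a five-membered ring of three carbons and two nitrogens. C8 sits in that ring between C1 and N2, and it still holds the aryl group. C1 keeps its one hydrogen. C6 keeps its two and is now a ring methylene between C1 and N4. Neither N2 nor N4 carries a hydrogen or any other substituent. The benzene ring and its methyl group stay as drawn, and both nitrogens remain in the molecule. Nothing is added and nothing leaves, so reactant and product are isomers.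

Counted from the minimum at the reactant end of the path, the energies are electronic, at B3LYP-D3(BJ)/def2-SVP in the gas phase; how far a bond has come is measured by the share made of its change in Wiberg bond order from end to end of the path. The step has a barrier of 23.6 kcal/mol and a reaction energy of -8.9 kcal/mol. The saddle point in numbers: C6-N4 2.20 Å (bond order 0.44). There the forming bond has come 39% of its way; in its class, 58 steps computed alike, the median is 41% and eight of ten lie between 38% and 43%: this step lies at the lower edge of that span, within a point of its end. Cut in two at their median reaction energy, -2.4 kcal/mol, these steps part so: the half with the lower reaction energies has its saddle points at a median of 40%, the other half at 42%: in this class the bonds have come less far at the saddle points of the steps with the lower reaction energies; this step is of the half with the lower reaction energies. Its class beside two others computed alike, in the order of their median reaction energies; each gives that median and the median of how far the bonds have come at the saddle points: an addition of a singlet carbene to an alkyne (a cyclopropene forms), 45 steps: -66.8 kcal/mol, 26%; a propargyl Claisen-type [3,3]-sigmatropic rearrangement to an allene, 120 steps: -24.9 kcal/mol, 38%; this step's class, 58 steps: -2.4 kcal/mol, 41%. A next step of this step's class has 3 points to allow for around the class's median: eight of ten or more of its steps keep within that; less far the lower that next step's reaction energy. At the more reliable ωB97M-V/def2-TZVP the median reaction energy for this step's class would be about -9 kcal/mol in place of -2.4 kcal/mol.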